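Start with what sits on the reacting atoms of `CC[C:6](C)=[N+:5]=[N-:7]`. C6 carries a methyl group and an ethyl group, and it is bonded to N5, which in turn is bonded to N7, the end of the chain. Now the partner, `CCOC[C:9]#[CH:3]`. C3 carries a hydrogen and is joined to C9 by the triple bond. C9 carries the ethoxymethyl group.

What can you do with these two molecules? The chain has two outer atoms, C6 and N7, and the triple bond has two carbons, C3 and C9. Each outer atom has to find one of those carbons, and there are two ways to pair them.

One way is the path named substituted carbon at nitrogen, where C9, the carbon with the ethoxymethyl group, ends up on nitrogen: `CC[C:6](C)=[N+:5]=[N-:7].CCOC[C:9]#[CH:3]>>CCOC[C:9]1=[CH:3][C@@:6](C)(CC)[N:5]=[N:7]1`. Here C6-C3 and N7-C9 form. The other way is the path named substituted carbon at carbon, where C9 ends up on C6: `CC[C:6](C)=[N+:5]=[N-:7].CCOC[C:9]#[CH:3]>>CCOC[C:9]1=[CH:3][N:7]=[N:5][C@@:6]1(C)CC`. Here C6-C9 and N7-C3 form.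

Read the two products and you see the difference. In `CCOC[C:9]1=[CH:3][C@@:6](C)(CC)[N:5]=[N:7]1`, C6 with its methyl and ethyl groups is bonded to C3, the ring carbon that bears the hydrogen. In `CCOC[C:9]1=[CH:3][N:7]=[N:5][C@@:6]1(C)CC`, C6 is bonded to C9, the ring carbon that bears the ethoxymethyl group. Each product is a ring of five atoms: C3, C9, C6, N5 and N7. On both paths C6-N5 drops to a single bond and C3-C9 drops to a double bond.

What is open, then? How far have the new bonds come when each path reaches its transition state? How high is each barrier? Do the two new bonds keep pace with each other?

You need one convention for what comes next. By bond order is meant the Wiberg bond order in the IAO basis, at B3LYP-D3(BJ)/def2-SVP.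

Take the substituted carbon at nitrogen path. Its transition state has 2.23 Å for C6-C3 and 2.40 Å for N7-C9 at the transition state of the substituted carbon at nitrogen path. On average the two forming bonds stand at 24% of their change in bond order.

And the substituted carbon at carbon path? Here the reacting atoms again form a ring of five atoms, and the optimised structure has 2.33 Å for C6-C9 and 2.27 Å for N7-C3 at the transition state of the substituted carbon at carbon path. On average the two forming bonds stand at 25% of their change in bond order.

Now to the question of height. The level is ωB97M-V/def2-TZVP//B3LYP-D3(BJ)/def2-SVP in the gas phase, the energies are given in electronic energy and a barrier is counted from the separated molecules, unless something else is named. With that agreed, you can set the two paths side by side. Going from the substituted carbon at carbon path to the substituted carbon at nitrogen path lowers the barrier in electronic energy above the separated molecules at ωB97M-V/def2-TZVP//B3LYP-D3(BJ)/def2-SVP in the gas phase by 1.6 kcal/mol, from 12.1 kcal/mol to 10.5 kcal/mol. What is the verdict? The substituted carbon at nitrogen path is favoured over the substituted carbon at carbon path, of the paths computed.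

What sets the two transition states apart? Ask, to begin with, where each one stands on its path. The transition state is early in both paths. And do the two new bonds keep pace? The synchronicity at the transition state of the substituted carbon at carbon path, 0.95, is larger than that at the transition state of the substituted carbon at nitrogen path, 0.81. Look at the substituted carbon at carbon path on its own, and you find that at the transition state of the substituted carbon at carbon path, C6-C9 and N7-C3 are about equally far along.

What about the two rings you read off at the start? The reaction energy in electronic energy between the separate, relaxed molecules of the two sides at ωB97M-V/def2-TZVP//B3LYP-D3(BJ)/def2-SVP in the gas phase on the substituted carbon at carbon path, -61.7 kcal/mol, and that on the substituted carbon at nitrogen path, -60.9 kcal/mol, are about the same.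

And the barriers from the method that gave the geometries? The barrier in electronic energy above the separated molecules at B3LYP-D3(BJ)/def2-SVP in the gas phase on the substituted carbon at nitrogen path, 7.2 kcal/mol, is lower than that on the substituted carbon at carbon path, 8.7 kcal/mol.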